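In `Clc1cccc([C:7]([C:6]2=[C:1]([CH3:8])CCC2)=[O:3])c1>>Clc1cccc(/[C:7](=[C:6]2\CCC[C:1]2=[CH2:8])[OH:3])c1`, one bond has to be made, H8-O3, and one has to be broken, H8-C8. As drawn, from left to right, this step is a [1,5] sigmatropic shift of hydrogen from a methyl group, cis to the carbonyl group, to the oxygen of an enone or enal, giving a dienol.

What is the molecule on the left? It is an aryl ketone. The carbonyl carbon C7 is double-bonded to O3 and single-bonded to C6 and to a benzene ring, which bears a chlorine atom meta to C7. C6 is double-bonded to C1, and neither of these two carbons carries a hydrogen. Each of them has a methylene group as its further neighbour in a carbocycle. The carbocycle has five members, three of them methylene groups. C1 also bears the methyl carbon C8, and H8 is one of the three hydrogens on C8.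

What stands on the right? It is the dienol. H8 has passed from C8 to O3, and O3 is the oxygen of a hydroxyl group on C7. C8 carries two hydrogens and is a terminal methylene group on C1.

Which bonds between the heavier atoms differ from the left side? C8-C1 rises to a double bond. C6-C7 rises to a double bond. C1-C6 drops to a single bond. C7-O3 drops to a single bond. The two new double bonds stand on the adjacent ring carbons C1 and C6, and both lead out of the ring.

The geometries come from B3LYP-D3(BJ)/def2-SVP and stay the same at both levels; the energies are electronic, in the gas phase; by reaction energy is meant the difference between the reactant and the product, each at its lowest located minimum. The reaction energy of this step is 10.8 kcal/mol at M06-2X/def2-TZVP, 13.0 kcal/mol at ωB97M-V/def2-TZVP: the reaction energy shifts by +2.2 kcal/mol. Within the class, over 225 counted steps, the shift has its median at +1.8 kcal/mol; +1.5 kcal/mol to +2.3 kcal/mol holds eight of ten; this step is among those counted and lies inside that span. For a further step of this class, its reaction energy at M06-2X/def2-TZVP plus 1.8 kcal/mol stands for the one at ωB97M-V/def2-TZVP; 0.5 kcal/mol is the margin, as far as that span reaches from the median; the margin tells how well the one level can stand in for the other in this class, not how accurate either is. This step by the rule: 10.8 kcal/mol plus 1.8 kcal/mol comes to 12.6 kcal/mol, where ωB97M-V/def2-TZVP gives 13.0 kcal/mol; the difference, 0.4 kcal/mol, is inside the margin; without the median shift the two values lie 2.2 kcal/mol apart.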